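`Clc1ccc(/[CH:2]=[S+:9]/[O-:3])cc1.CC[C:1]#[CH:7]>>CC[C:1]1=[CH:7][C@@H:2](c2ccc(Cl)cc2)[S:9][O:3]1`

`CC(C)/[CH:2]=[S+:9]/[O-:3].CC[C:1]#[CH:7]>>CC[C:1]1=[CH:7][C@@H:2](C(C)C)[S:9][O:3]1`

Read from left to right, both reactions drawn here are of one class: each is a 1,3-dipolar cycloaddition of a sulfine (a thiocarbonyl oxide) to an alkyne.

The single change between the two structures is the group on C2: the 4-chlorophenyl member carries a 4-chlorophenyl ring there, the isopropyl member an isopropyl group. In each member the first molecule is a sulfine: C2 bears one hydrogen and that group and is double-bonded to S9, and S9, with a formal positive charge, is bonded to O3, with a formal negative charge. The second molecule is in both cases the same terminal alkyne, with a triple bond between C1 and C7; C7 bears a hydrogen and C1 an ethyl group. Two bonds form in both reactions: C2-C7 joins the sulfine carbon to the terminal alkyne carbon, and O3-C1 joins the sulfine oxygen to the ethyl-bearing alkyne carbon. No bond is drawn as breaking outright. C2-S9 drops to a single bond, and C7-C1 is drawn as a double bond in the product. The varied group sits directly on a reacting atom: C2 is one end of the new bond C2-C7. Each product is a neutral five-membered ring of C1, C7, C2, S9 and O3, with the ethyl group on C1 and the varied group on C2, now a stereocentre.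

Both kinds of energy are computed on one set of geometries, optimised at B3LYP-D3(BJ)/def2-SVP, with the harmonic frequencies from there; the level and the medium stay the same throughout: B3LYP-D3(BJ)/def2-SVP, in the gas phase; a gap is called only where it is larger than 1.0 kcal/mol; the zero of both barriers is the separated molecules; the free energies are for 298.15 K, each molecule taken as an ideal gas at 1 atm; at the saddle point the two molecules move as one: of two molecules' translation and rotation only one molecule's is left, and the free energy counts that loss where the electronic energy does not.

The barriers in electronic energy are 9.1 kcal/mol for the 4-chlorophenyl member and 10.2 kcal/mol for the isopropyl member: the 4-chlorophenyl member has the lower barrier, by 1.1 kcal/mol.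

In free energy one finds a barrier of 22.7 kcal/mol for the 4-chlorophenyl member and of 23.4 kcal/mol for the isopropyl member, a gap of 0.7 kcal/mol: too close to call.

With the change of the kind of energy the 4-chlorophenyl member's barrier moves by +13.6 kcal/mol and the isopropyl member's by +13.2 kcal/mol: the gap (the isopropyl member's barrier less the 4-chlorophenyl member's) goes from +1.1 kcal/mol to +0.7 kcal/mol and so moves by 0.4 kcal/mol.

Across 562 counted pairs of 457 reactions in this class, a barrier's move has a median size of 13.5 kcal/mol, a gap's move one of 0.4 kcal/mol, and eight of ten gaps move by no more than 0.7 kcal/mol; counted over the 276 pairs whose gap is called in electronic energy: the same order in free energy in 221, the other order in none, too close to call in 55; this pair is among those counted.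

Where a further pair of the class comes in, what the gap is in electronic energy serves as the estimate in free energy, and eight of ten stay within 0.7 kcal/mol of that; against a gap's 0.4 kcal/mol, a barrier's own median move is 13.5 kcal/mol: twice as much or more; none of these numbers says how accurate the harmonic treatment is.

The gap of this pair moves by 0.4 kcal/mol, which lies within the 0.7 kcal/mol that covers eight cases of ten; the 4-chlorophenyl member has the lower barrier in electronic energy; in free energy the two are too close to call.

How often such an estimate holds was counted on some computed cases of the class; for further cases it may hold less often.

The def2-SVP basis is too small for the bonds of oxidised sulfur. Outside that comparison, on the same geometries, the more reliable ωB97M-V/def2-TZVP gives electronic barriers of 17.8 kcal/mol for the 4-chlorophenyl member and 20.4 kcal/mol for the isopropyl member. In free energy, by the same corrections as above, they become 31.4 kcal/mol for the 4-chlorophenyl member and 33.6 kcal/mol for the isopropyl member, so there the 4-chlorophenyl member has the lower barrier.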